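Look at the two structures with me, and begin where the forecaster began. The reactant is `C[C:5](C)=[C:1]([C-:2]=[NH2+:6])[NH2:7]` and the product is `C[C:5](C)([C:1]#[C:2][NH2:6])[NH2:7]`. The forecaster pictured C2 as a carbon wanting electrons, sitting next to the double bond between C1 and C5. It reasoned that C2 would pull the electrons of that double bond toward itself, and that C5 would then be left short of electrons. The lone pair of N7 was expected to swing across and bridge C1 and C5. Afterwards, the forecaster thought, the old bond from N7 to C1 would let go and give its electrons to the growing multiple bond.

What did this mean for the barrier? The forecaster argued that the two methyl groups on C5 should help the migration by supporting positive character there. It reasoned also that the nitrogen N6 would stabilise the reactant by donating to C2, and that this should make the climb harder than without such a group. From these two thoughts the forecaster inferred its figure for the barrier.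

And the geometry? The forecaster expected the old bond to be stretched only somewhat at the saddle point, and it expected the new bond to be still long there. The forecaster judged that both bonds would be engaged at that point, so it guessed a central transition state.

Now read the drawing for yourself. The amino group with N7 stands on C1 in the reactant and on C5 in the product. So C5-N7 forms and N7-C1 breaks. In between, N7, C1 and C5 make a three-membered ring, and the bond from C2 to N6 lies outside that ring.

How long are the two bonds of the moving nitrogen at the saddle point? Take the new one to begin with. The optimised structure has a C5-N7 distance of 1.87 Å at the transition state, against a C5-N7 distance of 1.48 Å at the product end of the path. On this length, the blind forecast of 2.05 Å for C5-N7 at the transition state came out 0.18 Å too long. Next comes the old bond. Here the calculation finds an N7-C1 distance of 1.49 Å, and you can set that beside an N7-C1 distance of 1.43 Å at the reactant end of the path. The blind forecast of 1.65 Å for N7-C1 at the transition state came out 0.16 Å too long.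

How much has happened to the bonding itself? You need a convention before you can ask: charges are IAO charges and bond orders are Wiberg bond orders in the IAO basis, at B3LYP-D3(BJ)/def2-SVP. The nitrogen is tied to the ring carbons with a C5-N7 bond order of 0.53 at the transition state and an N7-C1 bond order of 0.87. Counted as progress, C5-N7 stands at 50% of its change in bond order, while N7-C1 stands at 19% of its change in bond order. Does the carbon chain take part as well? The computed structure shows a C5-C1 bond order of 1.15 and a C1-C2 bond order of 1.54. Outside the ring you find an N6-C2 bond order of 1.38.

Where does the charge go? On the carbon that receives the nitrogen the calculation puts 0.03 e on C5 at the reactant end of the path and 0.22 e on C5 at the transition state. The nitrogen itself carries -0.52 e on N7 at the reactant end of the path and -0.40 e on N7 at the transition state.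

Where on the path does the saddle point stand, then? For the pair of bonds, the two forming and breaking bonds have made 34% of their change in bond order on average. As to the position: the blind forecast that the transition state would be central does not hold: this is an early transition state.

Only the energy is left, and it needs its own convention: unless something else is named, an energy here is an electronic energy at ωB97M-V/def2-TZVP on geometries from B3LYP-D3(BJ)/def2-SVP in the gas phase, and a barrier is counted from the minimum at the reactant end of the path. What lies at the two ends of the path? Between them the calculation gives a reaction energy of -5.3 kcal/mol in electronic energy between the minima at the two ends of the path at ωB97M-V/def2-TZVP//B3LYP-D3(BJ)/def2-SVP in the gas phase. How high is the climb? Three methods were asked on one set of structures. One of them yields a barrier of 59.8 kcal/mol in electronic energy above the minimum at the reactant end of the path at B3LYP-D3(BJ)/def2-SVP in the gas phase. A second yields a barrier of 59.6 kcal/mol in electronic energy above the minimum at the reactant end of the path at M06-2X/def2-TZVP//B3LYP-D3(BJ)/def2-SVP in the gas phase. The third, the one that counts for the comparison, comes out with a barrier of 59.1 kcal/mol in electronic energy above the minimum at the reactant end of the path at ωB97M-V/def2-TZVP//B3LYP-D3(BJ)/def2-SVP in the gas phase. For this height, the blind forecast of 28.0 kcal/mol for the barrier in electronic energy above the minimum at the reactant end of the path at ωB97M-V/def2-TZVP//B3LYP-D3(BJ)/def2-SVP in the gas phase came out 31.1 kcal/mol too low.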